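Notes for later, the diazo step. Reactant end of the path, every bond still as drawn: `COC(=O)[C:5](C)=[N+:2]=[N-:9].C1COC([C:8]#[CH:6])O1>>COC(=O)[C@@:5]1(C)[N:2]=[N:9][C:8](C2OCCO2)=[CH:6]1`. On the left stands the diazo compound, `COC(=O)[C:5](C)=[N+:2]=[N-:9]`. Its C5 carries a methyl group and the ester group, and C5 is double-bonded to N2, which is double-bonded to the terminal N9. As drawn, N2 has a formal plus charge and N9 a formal minus charge. The other partner is the alkyne `[CH:6]#[C:8]C1OCCO1`. Its C6 is the terminal carbon and has a hydrogen on it; C8 is the inner carbon of the triple bond and bears a saturated ring. That ring has five atoms, two of them oxygens.

The step drawn here, read from left to right, is a 1,3-dipolar cycloaddition of a diazo compound to an alkyne.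

Reading across to the product, `COC(=O)[C@:5]1(C)[CH:6]=[C:8](C2OCCO2)[N:9]=[N:2]1`, two bonds form: C5-C6 and N9-C8. C5-N2 drops to a single bond and C6-C8 drops to a double bond. In the drawn product C5 has four single bonds, to the methyl group, the ester group, N2 and C6, and the formal charges are gone. The atoms C5, N2, N9, C8 and C6 make up the new ring.

Now the ground rules for the numbers. Here the level is B3LYP-D3(BJ)/def2-SVP in the gas phase, energies are told in electronic energy and a barrier is measured from the complex of the two partners, save where something else is named. Bond orders are Wiberg bond orders in the IAO basis.

Watch C5 and C6, and N9 and C8. 24% into the stretch of the path in which the bonds change, the electronic energy at B3LYP-D3(BJ)/def2-SVP in the gas phase stands at 19.1 kcal/mol above the complex of the two partners; C5-C6 is 2.32 Å long (bond order 0.20), N9-C8 is 2.35 Å long (0.18).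

Where does the transition state lie? The transition state is reached at 33% of the stretch of the path in which the bonds change. By bond order, how far along is it? At the transition state the two forming bonds stand, on average, at 28% of their change in bond order; under 40% counts as early and over 60% as late, so it is early; the per cent of the stretch measures something else, the place on the way. How high does it stand? The computed profile has a barrier that comes to 20.2 kcal/mol above the complex of the two partners, in electronic energy at B3LYP-D3(BJ)/def2-SVP in the gas phase. Beside it stands a barrier that comes to 20.9 kcal/mol above the complex of the two partners, in electronic energy at ωB97M-V/def2-TZVP//B3LYP-D3(BJ)/def2-SVP in the gas phase.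

At the transition state C5, N2, N9, C8 and C6 form a ring of five atoms, and the ester carbonyl on C5 is s-trans: its oxygen is on the side of its bond to C5 away from the double bond C5-N2. The path runs in one stage.

Next stop: C5-C6 and N9-C8 again. 99% into the stretch of the path in which the bonds change, the electronic energy at B3LYP-D3(BJ)/def2-SVP in the gas phase stands at 29.3 kcal/mol below the complex of the two partners; C5-C6 is 1.55 Å long (bond order 0.97), N9-C8 is 1.52 Å long (1.00).

At 99% of that stretch the path is not yet at its end: the energy there lies 11.7 kcal/mol above the minimum at the product end of the path. The step has a -41.0 kcal/mol reaction energy between the minima at the two ends of the path, in electronic energy at B3LYP-D3(BJ)/def2-SVP in the gas phase.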